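Question: for the loss of water from `OC[C:7]#[C:4][CH2:5][OH:8]` to give `OC[C-:7]=[C:4]=[CH+:5]` and `[OH2:8]`, describe which bonds change, where on the path the transition state lies, and how high the barrier is.

The reacting atoms form a ring of three atoms: C5, H5 and O8. In the reactant C5 carries both H5 and the hydroxyl oxygen O8, and C5 is joined to C4, one carbon of the triple bond to C7. The far end of the molecule holds a second hydroxymethyl group on C7, and the drawn structures leave it as it is. Inside the ring three things happen. C5-H5 breaks. O8-C5 breaks. O8-H5 forms. H5 thus moves from carbon to the oxygen that stands on the same carbon, and that oxygen, which keeps its own hydrogen, leaves as water. What stays is drawn with a positive formal charge on C5, a negative one on C7, and double bonds from C4 to both neighbours. In the drawing, C5-C4 rises to a double bond and C4-C7 drops to a double bond.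

Three questions are open. Where do the three ring atoms stand at the points along the way? Where on the path does the transition state come? How far has each ring bond changed when it is reached?

Two conventions are needed for the walk along the path. For the energies, unless something else is named, an energy here is an electronic energy at B3LYP-D3(BJ)/def2-SVP in the gas phase, and a barrier is counted from the minimum at the reactant end of the path. For the bonds, the bond orders are of Wiberg's kind, in the IAO basis.

The walk begins near the reactant end, and the things to look at are the distance from H5 to O8 across the ring and the two bonds that C5 holds to these atoms. The calculation finds that 4% into the stretch of the path in which the bonds change, the electronic energy at B3LYP-D3(BJ)/def2-SVP in the gas phase stands at 39.1 kcal/mol above the minimum at the reactant end of the path; O8-H5 is 1.88 Å long (bond order 0.01), C5-H5 is 1.09 Å long (0.91), O8-C5 is 1.85 Å long (0.82).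

The next place to look is near the top of the profile, again at the same three contacts: the hydrogen between its two partners, and the bond from carbon to oxygen. There, by the calculation, 52% into that stretch the energy stands at 71.8 kcal/mol; O8-H5 is 1.18 Å long (bond order 0.41), C5-H5 is 1.29 Å long (0.48), O8-C5 is 1.96 Å long (0.59).

Where is the top itself? The calculation finds that the transition state comes at 55% of the stretch of the path in which the bonds change. As for its character, judged by how far the bond changes have come, the transition state is central.

Do the ring bonds change one by one or as a group? For the shape of the profile, the path runs in one stage. For the hydrogen and its two partners, C5-H5 and O8-H5 are about equally far along at the transition state. For the two bonds that O8 takes part in, O8-H5 and O8-C5 are about equally far along at the transition state.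

How high is the top? Along this path the calculation gives a barrier of 72.0 kcal/mol in electronic energy above the minimum at the reactant end of the path at B3LYP-D3(BJ)/def2-SVP in the gas phase. On the same geometries, the second calculation gives a barrier of 77.0 kcal/mol in electronic energy above the minimum at the reactant end of the path at ωB97M-V/def2-TZVP//B3LYP-D3(BJ)/def2-SVP in the gas phase.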